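Reading a scheme, I start with what hangs on the atoms that react: `CC(=O)[N-:8]/[N+:2](C)=[N:3]/C.CO/[CH:1]=[CH:4]/C>>CO[C@@H:1]1[N:3](C)[N:2](C)[N:8](C(C)=O)[C@H:4]1C`. The left-hand partner, `C/[N:3]=[N+:2](\C)[N-:8]C(C)=O`, is a chain of three nitrogens: N8, N2 and N3. N8 carries an acetyl group, and the drawing puts the negative charge on it. N2, in the middle of the chain, carries a methyl group and the positive charge. N3 carries a methyl group of its own and is joined to N2 by a double bond. The right-hand partner, `C/[CH:4]=[CH:1]/OC`, is a small alkene drawn trans, with one hydrogen on each alkene carbon. C1 carries a methoxy group through its oxygen, and C4 carries a methyl group. The product is `CO[C@H]1[C@H](C)N(C(C)=O)N(C)N1C`. As drawn, from left to right, this step is a 1,3-dipolar cycloaddition of an azimine to an alkene.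

Now the bookkeeping, atom by atom. N3-C1 forms, and this new bond ties the methyl-bearing end of the nitrogen chain to the carbon with the methoxy group. N8-C4 forms, and this new bond ties the nitrogen with the acetyl group to the carbon with the methyl group. N3-N2 drops to a single bond. C1-C4 drops to a single bond. Nothing in the drawing comes apart: every atom of both partners ends up in the one product molecule.

Then I follow the groups into the product. Its ring has five atoms, two carbons and three nitrogens in an unbroken row. Going round it, I meet the carbon with the methoxy group, a nitrogen with a methyl group, a second nitrogen with a methyl group, the nitrogen with the acetyl group, and the carbon with the methyl group, which closes back onto the carbon I started from. Each ring carbon keeps its hydrogen and is drawn as a stereocentre. The formal charges of the left-hand partner are gone, and each of the three nitrogens now has three single bonds. The acetyl group stays on N8 and the methoxy group stays on C1. The transition state of this step has the endo shape. Endo and exo go by the alkene's methyl group here, and not by its ether group.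

At B3LYP-D3(BJ)/def2-SVP in the gas phase: electronic energies, counted from the complex of the two partners; a bond's progress is the share made of its change in Wiberg bond order between the path's two ends. 20.1 kcal/mol is the barrier, -25.1 kcal/mol the reaction energy. The saddle point in numbers: N3-C1 2.04 Å (bond order 0.41) and N8-C4 2.19 Å (bond order 0.34). On the mean the two forming bonds have come 38% of their way at the saddle point; the 45 steps of its class computed alike show a median of 39%, eight of ten between 35% and 41%: this step lies inside that span. Up to a reaction energy of -26.9 kcal/mol, their median, these steps make up the more downhill half, with saddle points at a median of 38%; the other half at 40%: in this class the bonds have come less far at the saddle points of the more downhill steps; this step is of the less downhill half. Three classes, computed alike and ordered by their median reaction energies, each with that median and, behind it, the median of how far the bonds have come at its saddle points: 46 steps of the kind a 1,3-dipolar cycloaddition of a nitrile ylide to an alkyne: -91.5 kcal/mol, 16%; this step's own class, 45 steps: -26.9 kcal/mol, 39%; 34 steps of the kind a Nazarov cyclisation: -2.8 kcal/mol, 45%. A next step of this step's class has 4 points to allow for around the class's median: eight of ten or more of its steps keep within that; less far the more downhill that next step is.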